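I start with the ring of four reacting atoms at the saddle point of `C/[CH:6]=[C:4](\C)N.[H]/[N:3]=[CH:5]\N>>C[C@H:6]1[C@@H:5](N)[NH:3][C@:4]1(C)N`: C4, C6, C5 and N3. Now I read the drawn structures. C4 carries a methyl group and an amino group. C6 carries a methyl group and a hydrogen. C5 carries an amino group and a hydrogen. N3 carries a hydrogen. C6-C5 forms. C4-N3 forms. C4-C6 drops to a single bond. C5-N3 drops to a single bond. The product is a four-membered ring, with one amino group on C4 and one on C5.

The saddle point and the minima on both sides were optimised at B3LYP-D3(BJ)/def2-SVP. Every other level here is a single point on those geometries. I settle that and move on. Two questions stay open. How high is the barrier at the geometry's own level? How far does the number differ at each of the other levels?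

I need a convention before any energy: barriers are counted from the separated molecules; unless something else is named they are given in electronic energy, in the gas phase, at B3LYP-D3(BJ)/def2-SVP. For the geometry's own level, the calculation gives a barrier in electronic energy above the separated molecules at B3LYP-D3(BJ)/def2-SVP in the gas phase that comes to 47.1 kcal/mol. That is my reference.

I stay with the same basis set and take the next name on my list, B3LYP/def2-SVP. On those geometries I get a barrier in electronic energy above the separated molecules at B3LYP/def2-SVP//B3LYP-D3(BJ)/def2-SVP in the gas phase that comes to 54.6 kcal/mol. Set against B3LYP-D3(BJ)/def2-SVP, B3LYP/def2-SVP//B3LYP-D3(BJ)/def2-SVP raises the barrier, counted from the separated molecules, by 7.5 kcal/mol, both in electronic energy in the gas phase.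

Now I change the basis set as well. Two levels remain, and they share a basis set. I take M06-2X/def2-TZVP now. On the same geometries there is a barrier in electronic energy above the separated molecules at M06-2X/def2-TZVP//B3LYP-D3(BJ)/def2-SVP in the gas phase that comes to 50.9 kcal/mol. Set against B3LYP-D3(BJ)/def2-SVP, M06-2X/def2-TZVP//B3LYP-D3(BJ)/def2-SVP raises the barrier, counted from the separated molecules, by 3.8 kcal/mol, both in electronic energy in the gas phase.

One name is left on my list, ωB97M-V/def2-TZVP. Here the calculation finds a barrier in electronic energy above the separated molecules at ωB97M-V/def2-TZVP//B3LYP-D3(BJ)/def2-SVP in the gas phase that comes to 50.1 kcal/mol. Set against B3LYP-D3(BJ)/def2-SVP, ωB97M-V/def2-TZVP//B3LYP-D3(BJ)/def2-SVP raises the barrier, counted from the separated molecules, by 3.0 kcal/mol, both in electronic energy in the gas phase.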